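`[c:5]1(nc[nH:3][c:1]1[C:8](=[O:7])[N:4]1[CH2:6]CC(C[CH2:2]1)O)C(Nc1c(O)cccc1)=O`

C8-N4 is what turns here, the link between the carbonyl at C8 and the nitrogen of a six-membered ring. Here is the whole molecule: `[c:5]1(nc[nH:3][c:1]1[C:8](=[O:7])[N:4]1[CH2:6]CC(C[CH2:2]1)O)C(Nc1c(O)cccc1)=O`. I see a five-membered ring with two nitrogens, a hydroxyl on the far side of the six-membered ring, and a second amide on C5 carrying a hydroxyphenyl group. The motion is a rotation about the carbon-nitrogen bond in a tertiary amide. I want numbers for that turn. OrbMol v2 (a neural network potential) gave the coordinates and energies. N4 carries C2 and C6, both methylenes of the ring. The drawing makes C6 and C2 equivalent: the two ends differ only in how the rest is folded. In the form it leaves C6 stands on the side of O7, and in the form it reaches C2 does.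

The forecaster saw the structures, the kind of step and a remark on the starting form, and no number. It reasoned that the cost of the turn lay mainly in losing the flow of the nitrogen lone pair into the carbonyl, with only a small gap between start and end, since C2 and C6 are both ring methylenes and the distant hydroxyl hardly tells them apart. It recalled that amides on aromatic rings tend to turn more easily, the ring competing for the carbonyl, but judged that the carboxamide at C5 pushed C8 out of the ring plane and left the amide resonance mostly intact. It took O7 as a likely acceptor of a hydrogen bond from H3 or the neighbouring amide hydrogen, which held the planar start more firmly than the twisted saddle and nudged the barrier up. It let strain between the piperidine methylenes and the ring at the start, partly relieved on twisting, offset some of that gain. It then settled on a figure for the barrier and pictured the nitrogen going pyramidal and the axis stretching at the saddle.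

Now the calculation. Barriers count from the first minimum, as gas-phase electronic energy, save where noted. I get a climb of 19.5 kcal/mol in electronic energy to the saddle point. The path was traced from a single initial conformer. For the barrier in electronic energy the guess came to 14.5 kcal/mol, 5.0 kcal/mol too low. I also read 18.9 kcal/mol as the free energy of activation at 298 K and one atmosphere (low modes after Grimme). The end minus the start is -0.4 kcal/mol in electronic energy, too little to call one the lower. In free energy at 298 K, the end minus the start is 0.1 kcal/mol. I note the pedigree of these numbers. OrbMol v2 approximates ωB97M-V in def2-TZVPD. I turn to the axis. C8-N4 is 1.34 Å in the form it leaves, 1.45 Å at the saddle and 1.35 Å in the form it reaches. The forecast of 1.44 Å for the axis at the saddle point ended up 0.01 Å too short. Now the torsions. The dihedral angle O7-C8-N4-C6 is about -10° in the form it leaves, 62° at the saddle and about -155° in the form it reaches. The torsion O7-C8-N4-C2 passes from about 170° in the form it leaves to -59° at the saddle and to about 0° in the form it reaches. At the transition state both groups on N4 lean toward O7, one on each face of the carbonyl plane. The sum of the three bond angles at N4 reads about 330° at the transition state, against 360° in the form it leaves and 356° in the form it reaches. I check the far side of the carbonyl. In the form it leaves H3···N4 is 3.8 Å, at the saddle point 2.3 Å, in the form it reaches 3.8 Å. The group joined through C1-C8 turns as well. The departure from flat about C1-C8 is about 50° in the form it leaves, about 0° at the saddle point and about 40° in the form it reaches. C8-C1 moves from 1.49 Å through 1.47 Å at the saddle to 1.49 Å. I stop at this saddle. Just one of the two ways over the top was followed.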